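To get from left to right in `C[C:2](=[CH:10][CH-:8][N+:7](c1cccc(Cl)c1)=[CH2:6])[CH3:4]>>C[C:2](/[CH:10]=[CH:8]\[N:7](c1cccc(Cl)c1)[CH3:6])=[CH2:4]`, H4-C6 has to be made and H4-C4 has to be broken. As drawn, from left to right, this step is a [1,6] shift of hydrogen from a methyl group, cis to the dipole on the far carbon of the vinyl group, to the methylene end of a vinyl azomethine ylide, giving an N-methyl-1-aminodiene.

What is the molecule on the left? It is neutral overall and carries two formal charges. N7 bears the positive charge and holds three partners: C6 by a double bond, C8 by a single bond, and a phenyl ring with a chlorine meta to the nitrogen. C8 bears the negative charge and one hydrogen. C10, also with one hydrogen, links C8 to C2 and is double-bonded to C2. C2 carries two methyl groups, and one of them is C4, with H4 on it.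

What is the molecule on the right? It has no formal charges. H4 passes from C4 to C6, which is now a methyl group on N7, and N7-C6 drops to a single bond. C4 is a methylene end, as C4-C2 rises to a double bond. C10-C8 rises to a double bond, drawn with C2 and N7 cis across it, and C2-C10 drops to a single bond.

Both levels are run on one set of geometries, from B3LYP-D3(BJ)/def2-SVP; by reaction energy is meant the difference between the reactant and the product, each at its lowest located minimum; electronic energies in the gas phase are used throughout. The reaction energy of this step is -29.6 kcal/mol at M06-2X/def2-TZVP, -30.9 kcal/mol at ωB97M-V/def2-TZVP: a shift of -1.3 kcal/mol. Among the 127 steps counted for this class, the same change of level shifts the reaction energy by -1.7 kcal/mol in the median, by -2.6 kcal/mol to -1.0 kcal/mol in eight of ten; among those counted, this step lies inside that span. On a further step of the class, its reaction energy at M06-2X/def2-TZVP less 1.7 kcal/mol stands for the one at ωB97M-V/def2-TZVP; 0.9 kcal/mol is the margin, that span's farthest reach from its median; that margin is on the change of level alone; in this class the margin exceeds half of the median shift (0.9 kcal/mol against 1.7 kcal/mol): eight of ten counted steps shift the same way, by anything from -2.6 kcal/mol to -1.0 kcal/mol, so the rule gives the direction rather than the size. For this step the rule yields -29.6 kcal/mol less 1.7 kcal/mol, that is -31.3 kcal/mol; the value computed at ωB97M-V/def2-TZVP is -30.9 kcal/mol, 0.4 kcal/mol away, inside the margin; the rule aside, 1.3 kcal/mol separates the value at M06-2X/def2-TZVP from the value at ωB97M-V/def2-TZVP.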